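On seeing `C=[C:7]=[CH:1][C:4](C)(N)[O:3]C` beside `C=[C:7]([O:3]C)/[CH:1]=[C:4](/C)N`, the forecaster thought of a methoxy oxygen that wanders across three carbons. As drawn, O3 is bonded to C4, which also bears a methyl and an amino group. C4 is joined to C1, and C1 to C7, the middle carbon of the allene. In the product O3 sits on C7. So C4-O3 breaks and C7-O3 forms, while the carbon chain from C4 over C1 to C7 stays linked.

What would the saddle point look like? The forecaster pictured O3 bridging C4 and C7 across C1, with both carbon-oxygen contacts stretched. It reasoned that the closed arrangement should keep the two partial bonds close to each other in length, and it expected the forming one to be the longer of the two.

How costly would the shift be? The forecaster argued that the lone pair on nitrogen should ease the loosening of the bond at C4. It thought that C7 should take up the incoming oxygen readily, since attack there would build a conjugated diene. The forecaster judged that a migration of this type would carry an intrinsic price, but it expected these two helps to keep the climb in check.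

Where along the path would the saddle point lie? The forecaster assumed a product more stable than the allene, which should pull the geometry toward the reactant side. It concluded that the constrained ring would balance this pull and guessed a central transition state.

Now the calculation. In the optimised saddle point the reacting atoms form a ring of four atoms, and the path runs in one stage. The structure has a single imaginary frequency of 538i cm-1.

How long is the breaking bond? It starts with C4-O3 at 1.43 Å at the reactant end of the path, and the saddle point shows C4-O3 at 1.98 Å at the transition state. The forecast of 1.98 Å for C4-O3 was exactly right, which counts as a hit.

How long is the forming bond? The same structure has C7-O3 at 1.83 Å, and the path ends with C7-O3 at 1.37 Å at the product end of the path. For this contact, the blind forecast of 2.05 Å for C7-O3 at the transition state was 0.22 Å too long. The guess that the forming bond would be the longer of the two does not hold: it is the shorter.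

How high is the climb? As a convention, the level is ωB97M-V/def2-TZVP//B3LYP-D3(BJ)/def2-SVP in the gas phase and the energies are given in electronic energy, unless something else is named; a barrier is counted from the minimum at the reactant end of the path. The shift of O3 costs a barrier of 49.0 kcal/mol in electronic energy above the minimum at the reactant end of the path at ωB97M-V/def2-TZVP//B3LYP-D3(BJ)/def2-SVP in the gas phase. On the height, the blind forecast of 33.0 kcal/mol for the barrier in electronic energy above the minimum at the reactant end of the path at ωB97M-V/def2-TZVP//B3LYP-D3(BJ)/def2-SVP in the gas phase was 16.0 kcal/mol too low.

How far have the bonds come at the top? Here the charges are IAO charges and the bond orders are of Wiberg's kind, in the IAO basis, at B3LYP-D3(BJ)/def2-SVP. By this count C4-O3 stands at 59% of its change in bond order at the transition state, and C7-O3 stands at 44% of its change in bond order. Across both, on average the two forming and breaking bonds stand at 52% of their change in bond order. As to the place of the saddle point on the path, the blind forecast that the transition state would be central holds: the transition state is central.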